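What happens to this chain with a ketene at one end, and how high is the barrier on the way?

Let us take it slowly and begin with the drawing itself: `O=[C:5]=[CH:2]/[CH:9]=[C:6](/Cc1ccccc1)[CH:4]=[CH2:3]>>O=[C:5]1[CH2:3][CH:4]=[C:6](Cc2ccccc2)[CH:9]=[CH:2]1`. On the left stands an open chain of six carbons. At one end is C5, the ketene carbon, which carries the oxygen by a double bond and is joined to C2 by a second double bond. At the other end is C3, a methylene end, doubly bonded to C4. Between the two ends lie C2, C9, C6 and C4, in that order. The neighbours of the two ends are plain: C2, next to C5, carries one hydrogen, and C4, next to C3, carries one hydrogen as well. The benzyl group stands on C6, the next atom along from C4, inside the chain.

Now look at the right-hand side. The product has a ring of six atoms with a carbonyl group in it. The ring closes through one new bond: C5-C3 forms, and no bond breaks. The other changes lie within the chain. C2-C9 rises to a double bond, and C6-C4 rises to a double bond. C5-C2 drops to a single bond, C9-C6 drops to a single bond, and C4-C3 drops to a single bond. C5 keeps its oxygen, and the benzyl group still stands on C6.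

The step drawn here, read from left to right, is a six-electron ring closure of a dienylketene to a cyclohexa-2,4-dienone.

What would one expect from these structures alone? The forecaster reasoned that the ketene end would make this closure easier than that of a plain hydrocarbon triene. It argued that the polarised carbon-oxygen double bond would leave C5 electron-poor. The forecaster thought that C3 would attack C5 much as a nucleophile would. A strong thermodynamic push and a soft ketene acceptor should make for an easy climb. The forecaster expected the distance from C5 to C3 to be still long at the transition state, which would mark it as early. The path should run as one concerted stage with a single maximum.

Now we walk along the path as the calculation has it. The level is B3LYP-D3(BJ)/def2-SVP in the gas phase and the energies are given in electronic energy, unless something else is named; a barrier is counted from the minimum at the reactant end of the path. The bond orders are of Wiberg's kind, in the IAO basis. The thing to watch is the gap between the two ends of the chain, C5 and C3. 5% into the stretch of the path in which the bonds change, the electronic energy at B3LYP-D3(BJ)/def2-SVP in the gas phase stands at 3.2 kcal/mol above the minimum at the reactant end of the path; C5-C3 is 2.55 Å long (bond order 0.08).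

Where on this stretch does the top of the climb sit? The transition state lies at 40% of the stretch of the path in which the bonds change. The blind forecast that the transition state would be early holds: judged by how far the bond changes have come, the transition state is early. The new bond has its own landmark on the same scale: C5-C3 reaches half of its change at 55% of the stretch of the path in which the bonds change.

How high is that top? The climb comes out as a 7.1 kcal/mol barrier in electronic energy above the minimum at the reactant end of the path at B3LYP-D3(BJ)/def2-SVP in the gas phase. Beside it stands a 10.9 kcal/mol barrier in electronic energy above the minimum at the reactant end of the path at ωB97M-V/def2-TZVP//B3LYP-D3(BJ)/def2-SVP in the gas phase. On the height, the blind forecast of 12.0 kcal/mol for the barrier in electronic energy above the minimum at the reactant end of the path at B3LYP-D3(BJ)/def2-SVP in the gas phase lies 4.9 kcal/mol over the calculated value.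

And the shape of the whole profile? The blind forecast that the path would run in one stage holds: the path has a single stage.

Past the top, look at C5 and C3 once more. 97% into the stretch of the path in which the bonds change, the electronic energy at B3LYP-D3(BJ)/def2-SVP in the gas phase stands at 20.3 kcal/mol below the minimum at the reactant end of the path; C5-C3 is 1.63 Å long (bond order 0.91). At 97% of that stretch the path is not yet at its end: the energy there lies 9.7 kcal/mol above the minimum at the product end of the path. The step comes with a -30.0 kcal/mol reaction energy in electronic energy between the minima at the two ends of the path at B3LYP-D3(BJ)/def2-SVP in the gas phase.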